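Which bonds have to be made and broken in `CC[S@@:2](=O)CC#N.Clc1ccc([C:7](=[O:4])[O:6][OH:8])cc1>>CC[S@@:2](=O)(CC#N)=[O:8].Clc1ccc([C:7]([OH:4])=[O:6])cc1`? S2-O8 and H8-O4 form; O8-H8 and O8-O6 break. O8 is the outer oxygen of the peroxy group, bonded to O6 and H8, and O6 is bonded to C7. S2 bears an ethyl group, a cyanomethyl group and one oxygen. On the acid side of the drawing, O6-C7 rises to a double bond and C7-O4 drops to a single bond. The step drawn here, read from left to right, is an oxidation of a sulfoxide to a sulfone by a peracid.

What has to be known next is the height of the saddle point, and that phrase hides choices. Does one saddle point carry one number? From which starting point is the climb counted? With which level of theory? A convention has to come before any value. Energies are given in electronic energy at ωB97M-V/def2-TZVP//B3LYP-D3(BJ)/def2-SVP in the gas phase, unless something else is named, and a barrier is counted from the separated molecules. On those terms, the step carries a barrier in electronic energy above the separated molecules at ωB97M-V/def2-TZVP//B3LYP-D3(BJ)/def2-SVP in the gas phase that comes to 19.1 kcal/mol.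

Now the starting point. Two partners can meet as a complex, and that complex is a zero of its own. The same saddle point then carries a barrier in electronic energy above the complex of the two partners at ωB97M-V/def2-TZVP//B3LYP-D3(BJ)/def2-SVP in the gas phase that comes to 22.9 kcal/mol. How far apart do the two zeros lie at the level where the geometries were optimised? Counted from the complex of the two partners the barrier in electronic energy at B3LYP-D3(BJ)/def2-SVP in the gas phase is 6.2 kcal/mol higher than counted from the separated molecules. Keep basis-set superposition in mind: with a double-zeta basis, partners that sit close use each other's basis functions, so the complex and the saddle point both come out a few kcal/mol too low relative to the separated molecules.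

That leaves the level. What does the barrier come to when the structures stay fixed and only the energy method changes? The barrier in electronic energy above the separated molecules in the gas phase, always with the saddle point and the minima on both sides as optimised at B3LYP-D3(BJ)/def2-SVP, comes to 7.5 kcal/mol at B3LYP-D3(BJ)/def2-SVP, 8.7 kcal/mol at B3LYP-D3(BJ)/def2-TZVP, 21.2 kcal/mol at M06-2X/6-31G(d), 17.4 kcal/mol at ωB97X-D/6-311+G(d,p) and 19.1 kcal/mol at ωB97M-V/def2-TZVP. Each value still needs its distance from the level of the geometries. What does a new basis set do by itself? Going from B3LYP-D3(BJ)/def2-SVP to B3LYP-D3(BJ)/def2-TZVP//B3LYP-D3(BJ)/def2-SVP, in electronic energy in the gas phase, raises the barrier, counted from the separated molecules, by 1.2 kcal/mol. And a change of functional along with the basis set? Going from B3LYP-D3(BJ)/def2-SVP to M06-2X/6-31G(d)//B3LYP-D3(BJ)/def2-SVP, in electronic energy in the gas phase, raises the barrier, counted from the separated molecules, by 13.7 kcal/mol. One further comparison remains. Going from B3LYP-D3(BJ)/def2-SVP to ωB97X-D/6-311+G(d,p)//B3LYP-D3(BJ)/def2-SVP, in electronic energy in the gas phase, raises the barrier, counted from the separated molecules, by 9.9 kcal/mol.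

Where does the step lead? The path ends with a -65.5 kcal/mol reaction energy in electronic energy between the minima at the two ends of the path at B3LYP-D3(BJ)/def2-SVP in the gas phase. The step closes with a -79.0 kcal/mol reaction energy in electronic energy between the minima at the two ends of the path at ωB97M-V/def2-TZVP//B3LYP-D3(BJ)/def2-SVP in the gas phase.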